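Here is today's case, and you read it from left to right: `C[N:4]=[N+:9]=[N-:5].CC(=O)c1ccc([C:7]#[CH:3])cc1>>CC(=O)c1ccc(-[c:7]2[n:4](C)[n:9][n:5][cH:3]2)cc1`. The forecaster thought of a sluggish step between two poorly polarized molecules.

The step drawn here, read from left to right, is a 1,3-dipolar cycloaddition of an azide to an alkyne.

Partner A is `C[N:4]=[N+:9]=[N-:5]`, which bears N4, N5 and N9, and partner B is `[CH:3]#[C:7]c1ccc(C(C)=O)cc1`, which bears C3 and C7.

Read the drawing with me. N4 carries the methyl group, N9 stands in the middle of the chain of three nitrogens, and N5 is the terminal nitrogen. On the other molecule, C3 is the terminal alkyne carbon with its hydrogen, and C7 carries the benzene ring, which has an acetyl group at its para position. What has to happen? N4-C7 forms and N5-C3 forms, and a five-membered ring closes. The product keeps the methyl group on N4 and the benzene ring on C7.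

Now think along with the forecaster, with no calculation in hand. How high should the climb be? The forecaster reasoned that partner A would pay a heavy price to bend toward the transition state. It expected partner B to bend its substituents away from the line as well. The acetyl group should make the alkyne somewhat poor in electrons and should lower the barrier a little. The forecaster concluded that the step would stay slow, with its barrier counted from the complex of the two partners.

And the two bonds that must form? The forecaster reasoned that N4 would be the harder end to bond, since it bears the methyl group and C7 bears the ring. It expected N4-C7 to be the longer of the two at the transition state, and it expected N5-C3 to be the shorter, between the terminal nitrogen and the terminal carbon. And the look of that transition state? The forecaster argued that the heavy distortion needed before bonding would make it central.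

Now open the calculation. The saddle point it locates has a single imaginary frequency of 438i cm-1, and the path has a single stage. Where do the atoms of each new bond stand at that point? At the methylated end, the optimised structure has an N4-C7 distance of 2.24 Å at the transition state. The forecast of 2.30 Å for N4-C7 turned out 0.06 Å too long, which counts as a hit. At the other end you meet an N5-C3 distance of 2.12 Å. The forecast of 2.15 Å for N5-C3 turned out 0.03 Å too long, which counts as a hit. On the right of the arrow, the product has an N4-C7 distance of 1.37 Å at the product end of the path and an N5-C3 distance of 1.36 Å.

Next comes the energy. Unless something else is named, an energy here is an electronic energy at ωB97M-V/def2-TZVP on geometries from B3LYP-D3(BJ)/def2-SVP in the gas phase and a barrier is counted from the complex of the two partners. What does it cost to reach the saddle point from the two molecules apart? Begin with the price of reshaping each one. The electronic distortion energy of partner A at B3LYP-D3(BJ)/def2-SVP in the gas phase, 18.5 kcal/mol, is larger than that of partner B, 8.3 kcal/mol. Now bring in what the two distorted molecules gain from each other. The 18.5 kcal/mol of electronic energy to distort partner A, the 8.3 kcal/mol of electronic energy to distort partner B and the electronic interaction energy of -13.7 kcal/mol between them add up to the barrier of 13.1 kcal/mol in electronic energy above the separated molecules at B3LYP-D3(BJ)/def2-SVP in the gas phase. Set that beside a barrier of 19.2 kcal/mol at B3LYP-D3(BJ)/def2-SVP in the gas phase, in electronic energy, above the complex of the two partners. The depth of the complex is no sharp number here: in a double-zeta basis close partners borrow each other's basis functions, and that lowers both the complex and the transition state by a few kcal/mol against the separated molecules. And a continuum around the molecules? The barrier, counted from the separated molecules, rises by 1.2 kcal/mol on the way from the gas phase into the SMD (solvation model based on density) continuum model of acetonitrile, at B3LYP-D3(BJ)/def2-SVP, in electronic energy. Which pair of frontier orbitals lies closer in energy? The gap from the HOMO of partner B to the LUMO of partner A at B3LYP-D3(BJ)/def2-SVP, 6.1 eV, is larger than the gap from the HOMO of partner A to the LUMO of partner B at B3LYP-D3(BJ)/def2-SVP, 4.9 eV.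

The climb you came for is a barrier of 23.2 kcal/mol at ωB97M-V/def2-TZVP//B3LYP-D3(BJ)/def2-SVP in the gas phase, in electronic energy, above the complex of the two partners. The blind forecast of 25.0 kcal/mol for the barrier in electronic energy above the complex of the two partners at ωB97M-V/def2-TZVP//B3LYP-D3(BJ)/def2-SVP in the gas phase turned out 1.8 kcal/mol too high, which counts as a hit. And the whole step? The calculation has a -69.8 kcal/mol reaction energy at ωB97M-V/def2-TZVP//B3LYP-D3(BJ)/def2-SVP in the gas phase, in electronic energy, between the minima at the two ends of the path.

One question remains: where on the path does the saddle point stand? For that you need bond orders. Charges are IAO charges and bond orders are Wiberg bond orders in the IAO basis, at B3LYP-D3(BJ)/def2-SVP. At the saddle point you find an N4-C7 bond order of 0.25 at the transition state and an N5-C3 bond order of 0.33. Among the bonds already drawn on the left you find an N4-N9 bond order of 1.47, an N9-N5 bond order of 2.10 and a C7-C3 bond order of 2.48. How far have the new bonds come? N4-C7 has covered 20% of the way to its product bond order, and N5-C3 has covered 24% of the way to its product bond order. The two forming bonds have made 22% of their change in bond order on average. The pair shows a synchronicity of 0.91 at the transition state, and N5-C3 and N4-C7 are about equally far along at the transition state. Look at the imaginary mode as well: of the stretching of the two forming bonds in the imaginary mode, N5-C3 makes up 65%. As for the place of the saddle point on the path, the blind forecast that the transition state would be central does not hold: the saddle point is early.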